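`FC(F)(F)[C:9]#[N+:5][O-:3].CC/[CH:4]=[CH:7]\C>>CC[C@H:4]1[O:3][N:5]=[C:9](C(F)(F)F)[C@H:7]1C`

`FC(F)(F)[C:9]#[N+:5][O-:3].C/[CH:7]=[CH:4]\Cl>>C[C@@H:7]1[C:9](C(F)(F)F)=[N:5][O:3][C@@H:4]1Cl`

The two reactions drawn here belong to one class: read from left to right, each is a 1,3-dipolar cycloaddition of a nitrile oxide to an alkene.

The nitrile oxide stays the same in both reactions: a trifluoromethyl group on C9, a triple bond from C9 to N5, and O3 on N5, with the formal plus charge on N5 and the formal minus charge on O3. Much of the alkene stays the same too: in the ethyl member and the chloro member alike, C7 carries a methyl group and one hydrogen, and a double bond joins it to C4, which also carries one hydrogen. Two bonds form, C9-C7 and O3-C4, and no bond breaks outright. C7-C4 drops to a single bond, and C9-N5 drops to a double bond. The one group that is changed sits on C4: an ethyl group in the ethyl member, a chlorine atom in the chloro member. It stands directly on a reacting carbon, an atom that gains a bond to O3. Each product is a ring of five atoms, O3, N5, C9, C7 and C4; the ethyl member's product has the ethyl group on C4, and the chloro member's product has the chlorine there.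

Every barrier below is computed at B3LYP-D3(BJ)/def2-SVP in the gas phase; for either member a barrier is the height above the separated molecules; at 1.0 kcal/mol or less a gap counts as too close to call; each structure is optimised at B3LYP-D3(BJ)/def2-SVP, and the harmonic frequencies are computed on it at the same level; the zero-point-corrected energy is the electronic energy plus the zero-point energy of the harmonic vibrations.

For the ethyl member the barrier in electronic energy is 5.5 kcal/mol, for the chloro member it is 8.6 kcal/mol; the ethyl member's is the lower by 3.1 kcal/mol.

The barriers in the zero-point-corrected energy are 6.0 kcal/mol for the ethyl member and 9.3 kcal/mol for the chloro member; between the two lies a gap of 3.3 kcal/mol, the ethyl member being the lower.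

The barriers move by +0.5 kcal/mol for the ethyl member and by +0.7 kcal/mol for the chloro member between electronic energy and the zero-point-corrected energy; the gap, the chloro member's barrier less the ethyl member's, goes from +3.1 kcal/mol to +3.3 kcal/mol: a move of 0.2 kcal/mol.

With 781 pairs of 884 reactions of this class counted, the same change of the kind of energy moves a barrier by 0.8 kcal/mol in the median and a pair's gap by 0.2 kcal/mol, sizes without sign; eight of ten gaps move by 0.4 kcal/mol or less; of the 445 pairs whose gap is called in electronic energy, the order in the zero-point-corrected energy is the same in 422, the reverse in none and too close to call in 23; this pair is one of those counted.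

Turning to a further pair of the class, the gap in electronic energy stands for the gap in the zero-point-corrected energy, give or take 0.4 kcal/mol in eight cases of ten; the barriers themselves move at least twice as far: 0.8 kcal/mol in the median against 0.2 kcal/mol; these numbers leave aside how near the harmonic treatment comes to the truth.

With 0.2 kcal/mol, the move of this pair's gap lies within the allowance of 0.4 kcal/mol; the order of the two holds, with the ethyl member the lower in electronic energy as in the zero-point-corrected energy.

How often such an estimate holds was counted on some computed cases of the class; for further cases it may hold less often.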